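`COC(=O)[C:1]1=[CH:7][C@@H:9]2[C:4](=O)[O:3][C@H:11]1[C:2](CO)=[CH:5]2`

A methyl ester on C1 and a hydroxymethyl group on C2 flank C11 in the drawing `COC(=O)[C:1]1=[CH:7][C@@H:9]2[C:4](=O)[O:3][C@H:11]1[C:2](CO)=[CH:5]2>>COC(=O)[c:1]1[cH:7][cH:9][cH:5][c:2](CO)[cH:11]1.O=[C:4]=[O:3]`. The step drawn here, read from left to right, is a retro-Diels-Alder loss of carbon dioxide from the bicyclic adduct of a 2-pyrone and an alkyne. On the left stands one molecule, `COC(=O)[C:1]1=[CH:7][C@H:9]2[CH:5]=[C:2](CO)[C@@H:11]1[O:3][C:4]2=O`. Its six-membered carbon ring runs C1, C7, C9, C5, C2, C11, with double bonds at C7-C1 and C5-C2. C7 and C5 each carry one hydrogen, and both are joined to C9. C9 and C11 are the two bridgeheads and the two stereocentres of the drawing, each with one hydrogen. A lactone bridge spans them: C9 carries the carbonyl carbon C4, and C11 carries the oxygen O3, which is joined to C4. On the right stand two molecules. One is `COC(=O)[c:1]1[cH:7][cH:9][cH:5][c:2](CO)[cH:11]1`, a benzene ring that carries the methyl ester and the hydroxymethyl group and has no stereocentre. The other is carbon dioxide, `O=[C:4]=[O:3]`, made up of C4, O3 and the carbonyl oxygen on C4. Two bonds break: C9-C4 and C11-O3. No new bond joins atoms that stood apart on the left. O3-C4 rises to a double bond in carbon dioxide. In the six-membered ring, C9-C7, C9-C5, C1-C11 and C11-C2 gain double-bond character, while C7-C1 and C5-C2, drawn double on the left, become bonds of the benzene ring. All energies are electronic energies in the gas phase; a reaction energy is the difference between the separate, relaxed molecules of the two sides; the geometries come from B3LYP-D3(BJ)/def2-SVP and stay the same at both levels. At M06-2X/def2-TZVP this step's reaction energy is -45.7 kcal/mol; at ωB97M-V/def2-TZVP it is -42.8 kcal/mol: a shift of +2.9 kcal/mol. In this class, with 367 steps counted, the median shift is +2.7 kcal/mol and eight of ten fall between +2.4 kcal/mol and +3.2 kcal/mol; this step, one of those counted, lies inside that span. For a further step of this class, the class's rule gives its reaction energy at ωB97M-V/def2-TZVP as the one at M06-2X/def2-TZVP plus 2.7 kcal/mol, give or take 0.5 kcal/mol, that span's farthest reach from its median; that margin is on the change of level alone. For this step the rule yields -45.7 kcal/mol plus 2.7 kcal/mol, that is -43.0 kcal/mol, where ωB97M-V/def2-TZVP gives -42.8 kcal/mol; 0.2 kcal/mol apart, inside the margin.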